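The reacting atoms of `[CH:3]#[N+:6][CH2-:8]` form a chain of three: C3 carries one hydrogen and a triple bond to N6, N6 carries the formal positive charge, and C8 is a methylene end with the formal negative charge. C3 and C8 are the two ends that react, and N6 between them takes up no new bond. The partner `C[C:1](C1CCCC1)=[CH2:9]` is an alkene with two very different carbons in its double bond. C9 is a bare methylene end with only its two hydrogens, while C1 bears a methyl group and a cyclopentyl group.

Two bonds form on each path, and the paths differ in which end meets which alkene carbon. Path 1 is drawn as `[CH:3]#[N+:6][CH2-:8].C[C:1](C1CCCC1)=[CH2:9]>>C[C@:1]1(C2CCCC2)[CH2:8][N:6]=[CH:3][CH2:9]1`: C3-C9 forms and C8-C1 forms. Path 2 is drawn as `[CH:3]#[N+:6][CH2-:8].C[C:1](C1CCCC1)=[CH2:9]>>C[C@@:1]1(C2CCCC2)[CH:3]=[N:6][CH2:8][CH2:9]1`: C3-C1 forms and C8-C9 forms. On both paths C1-C9 drops to a single bond and C3-N6 drops to a double bond. Path 1 ends at `C[C@@:1]1(C2CCCC2)[CH2:9][CH:3]=[N:6][CH2:8]1`, with C3 attached to the methylene carbon C9, and path 2 ends at `C[C@@:1]1(C2CCCC2)[CH:3]=[N:6][CH2:8][CH2:9]1`, with C3 attached directly to C1. Each drawn product is a five-membered ring holding one nitrogen and one carbon-nitrogen double bond. The methyl and cyclopentyl groups stay on C1, which becomes a quaternary ring carbon in both products.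

From the structures alone, one would expect the two paths to differ in how each end meets C1. The forecaster reasoned that C3 would be the thin, linear end and would reach the substituted carbon at low cost. It reasoned that C8 would arrive with its own hydrogens and the bent framework behind it. The forecaster expected that the methyl and cyclopentyl groups would press directly on C8 in the transition state of path 1. The forecaster assumed that C8 would lead the bond formation. It mistakenly held that attack of C8 at C9 would build positive character at C1, where the two alkyl groups should stabilize it, though attack by a carbanion end pushes negative character onto the far carbon. Attack at C1 would push negative character onto the unsubstituted C9, with no such support expected. The forecaster expected that path 2 would have the lower barrier.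

The level is ωB97M-V/def2-TZVP//B3LYP-D3(BJ)/def2-SVP in the gas phase, the energies are given in electronic energy and a barrier is counted from the separated molecules, unless something else is named. On the two barriers, the blind forecast that path 2 would have the lower barrier does not hold: the barrier in electronic energy above the separated molecules at ωB97M-V/def2-TZVP//B3LYP-D3(BJ)/def2-SVP in the gas phase on path 1, 10.4 kcal/mol, and that on path 2, 9.5 kcal/mol, are about the same.

What do the two saddle points look like? By bond order is meant the Wiberg bond order in the IAO basis, at B3LYP-D3(BJ)/def2-SVP. Path 1 pairs C3 with C9 and C8 with C1 at its saddle point, where C3-C9 at the transition state of path 1, 2.41 Å, is shorter than C8-C1, 2.46 Å. As for progress in bond order, C3-C9 and C8-C1 are about equally far along at the transition state of path 1. Path 2 pairs C3 with C1 and C8 with C9, and in the calculation C3-C1 at the transition state of path 2, 2.43 Å, and C8-C9, 2.45 Å, are about the same. C8-C9 and C3-C1 are about equally far along at the transition state of path 2. Across the two paths, the two paths are about the same in the mean share of their change in bond order that the two forming bonds have made and the synchronicity, all at the transition state. On the position along the path, the transition state is early in both paths.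

Expressed as one gap, the barrier in electronic energy above the separated molecules at ωB97M-V/def2-TZVP//B3LYP-D3(BJ)/def2-SVP in the gas phase of path 2 and that of path 1 lie 0.9 kcal/mol apart, which counts as about the same. Path 2 and path 1 lie too close to name a winner. Each path ends at its ring product, and the reaction energy in electronic energy between the separate, relaxed molecules of the two sides at ωB97M-V/def2-TZVP//B3LYP-D3(BJ)/def2-SVP in the gas phase on path 1, -75.2 kcal/mol, and that on path 2, -75.1 kcal/mol, are about the same. Beside these energies stand the barriers from the method of the geometry optimisation: the barrier in electronic energy above the separated molecules at B3LYP-D3(BJ)/def2-SVP in the gas phase on path 1, 7.6 kcal/mol, and that on path 2, 6.8 kcal/mol, are about the same.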